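Both reactions start from a four-membered ring of one nitrogen and three carbons, with one carbon-carbon double bond in the ring and a carbonyl group on the nitrogen. Each ring opens to a chain, in the dimethoxymethyl member as `COC(OC)C(=O)[N:7]1[CH:2]=[CH:6][CH2:8]1>>COC(OC)C(=O)/[N:7]=[CH:2]/[CH:6]=[CH2:8]` and in the 3-chlorophenyl member as `O=C(c1cccc(Cl)c1)[N:7]1[CH:2]=[CH:6][CH2:8]1>>O=C(c1cccc(Cl)c1)/[N:7]=[CH:2]/[CH:6]=[CH2:8]`. The labels mean the same in both. N7 bears the carbonyl group, C2 and C6 carry the ring double bond, and C8 is the methylene carbon that closes the ring on N7. Reading across the arrow, N7-C8 breaks, N7-C2 rises to a double bond, C6-C8 rises to a double bond and C2-C6 drops to a single bond. N7, C2, C6 and C8 now form an open chain that ends in a methylene group at C8, and the carbonyl group stays on N7.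

One thing differs, the group on the carbonyl carbon. In one member it is a carbon with a hydrogen and two methoxy groups; in the other it is a benzene ring with chlorine meta to the carbonyl group. Neither group stands on an atom that gains or loses a bond, but each stands on a neighbour of one: the carbonyl carbon lies between the group and N7. Does a change at that distance reach the barrier? What does it do at the transition state, and where does each reaction end?

Here the level is ωB97M-V/def2-TZVP//B3LYP-D3(BJ)/def2-SVP in the gas phase, energies are told in electronic energy and a barrier is measured from the reactant at its lowest located minimum, save where something else is named. For the barrier itself, going from the 3-chlorophenyl member to the dimethoxymethyl member raises the barrier in electronic energy above the reactant at its lowest located minimum at ωB97M-V/def2-TZVP//B3LYP-D3(BJ)/def2-SVP in the gas phase by 1.3 kcal/mol, from 36.0 kcal/mol to 37.3 kcal/mol.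

Now the transition state of each member. For what comes next, the bond orders are of Wiberg's kind, in the IAO basis and the charges are IAO charges, at B3LYP-D3(BJ)/def2-SVP. The carbonyl group hangs on N7, and N7-C8 is the bond that breaks. How far has that bond gone in each member, and what charge do N7 and C8 carry there? The two members are about the same in the share of its change in bond order that N7-C8 has made, the charge on N7 and the charge on C8, all at the transition state. Placed along the reaction path, the transition state is central in both members.

The end of the step remains. The two open chains carry the same groups as their rings, and each is set against its own ring. The reaction energy in electronic energy between the reactant and the product, each at its lowest located minimum at ωB97M-V/def2-TZVP//B3LYP-D3(BJ)/def2-SVP in the gas phase for the 3-chlorophenyl member, -13.8 kcal/mol, is lower than that for the dimethoxymethyl member, -8.6 kcal/mol.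

A second pair of barriers stands beside the first: the barrier in electronic energy above the reactant at its lowest located minimum at B3LYP-D3(BJ)/def2-SVP in the gas phase for the 3-chlorophenyl member, 34.4 kcal/mol, is lower than that for the dimethoxymethyl member, 35.9 kcal/mol.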